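Look at the board with us: `CC(=O)O[C:3]1=[CH:9][CH2:6][O:1][S@@:7](=O)[CH2:8]1>>CC(=O)O[C:3]([CH:9]=[CH2:6])=[CH2:8].O=[S:7]=[O:1]`. The step drawn here, read from left to right, is a retro-hetero-Diels-Alder loss of sulfur dioxide from a sultine to a diene.

On seeing these structures the forecaster thought that the ring would open at two places at the same time. Let us read that ring as drawn before we follow the reasoning. It has six atoms: C3, C9, C6, O1, S7 and C8. C3 carries the ester group through an oxygen and is double bonded to C9. C8 links C3 to S7, C6 links C9 to O1, and S7 bears a second oxygen outside the ring. Two bonds break, C8-S7 and C6-O1, and sulfur dioxide leaves behind a diene.

The forecaster reasoned that the barrier would be set mainly by how much of the two bonds must be lost before the new pi bonds become conjugated and compensate. It also thought that partial breaking of both bonds would at once build up a delocalized allylic system, and that this would ease the climb. To the forecaster, rings of this type should fragment under mild heating.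

Then come the two bonds themselves. The forecaster expected the ester oxygen on C3 to stabilize the developing pi bond between C3 and C8 as the carbon-sulfur bond breaks. It argued that the carbon-sulfur bond is the intrinsically longer and weaker of the two. The forecaster concluded that C8-S7 should be well stretched at the transition state, and that C6-O1 should be clearly broken partway. For the place of the transition state along the path, the forecaster reasoned that the product side gains a free sulfur dioxide molecule and a conjugated diene, and that the transition state should therefore sit near the middle of the coordinate.

Now we turn to the calculation, and we take the carbon-sulfur bond to begin with. The computed path opens with C8-S7 at 1.90 Å at the reactant end of the path and arrives at C8-S7 at 2.30 Å at the transition state. The forecast of 2.40 Å for C8-S7 came out 0.10 Å too long, which counts as a hit.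

We give the second breaking bond the same look. Here the optimised structures have C6-O1 at 1.44 Å at the reactant end of the path and then C6-O1 at 1.96 Å at the transition state. For the carbon-oxygen bond, the forecast of 2.05 Å for C6-O1 came out 0.09 Å too long, which counts as a hit.

Lengths are one measure, and we want a second one on the board. Bond orders are Wiberg bond orders in the IAO basis and charges are IAO charges, at B3LYP-D3(BJ)/def2-SVP. The bond order of C8-S7 at the transition state, 0.41, and that of C6-O1, 0.40, are about the same. Measured against the product end, C8-S7 has covered 53% of the way to its product bond order at the transition state, and C6-O1 has covered 56% of the way to its product bond order. On average the two breaking bonds stand at 55% of their change in bond order. The blind forecast that the transition state would be central holds: this is a central transition state.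

What about the rest of the ring? On the drawing, C8-C3 and C9-C6 rise to double bonds, C3-C9 drops to a single bond, and O1-S7 rises to a double bond. In the calculation the carbon framework has C8-C3 with a bond order of 1.38 at the transition state, C9-C6 with a bond order of 1.42 and C3-C9 with a bond order of 1.39. The sulfur end of the ring has O1-S7 with a bond order of 1.12.

Next we ask where the electrons sit, one atom at a time. The ring oxygen carries -0.56 e on O1 at the reactant end of the path and then -0.66 e on O1 at the transition state. Its partner in the breaking bond has -0.06 e on C6 at the reactant end of the path and then -0.12 e on C6 at the transition state. Sulfur comes with 1.25 e on S7 at the reactant end of the path and then 1.28 e on S7 at the transition state. The methylene carbon on sulfur has -0.42 e on C8 at the reactant end of the path and then -0.38 e on C8 at the transition state.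

What motion carries the molecule across the top? The optimised transition state has a single imaginary frequency of 389i cm-1. Within that motion, of the stretching of the two breaking bonds in the imaginary mode, C8-S7 makes up 25%, and of the stretching of the two breaking bonds in the imaginary mode, C6-O1 makes up 75%.

Only now do we write energies on the board. Unless something else is named, an energy here is a free energy (harmonic, 1 atm) at ωB97M-V/def2-TZVP on geometries from B3LYP-D3(BJ)/def2-SVP in the gas phase, and a barrier is counted from the minimum at the reactant end of the path. The path computed for this step runs through the exo saddle point, though the endo one is lower in energy. For the two ends of the step we note a reaction energy of -0.9 kcal/mol in free energy (harmonic, 1 atm) between the minima at the two ends of the path at ωB97M-V/def2-TZVP//B3LYP-D3(BJ)/def2-SVP in the gas phase. The climb itself is a barrier in free energy (harmonic, 1 atm) above the minimum at the reactant end of the path at ωB97M-V/def2-TZVP//B3LYP-D3(BJ)/def2-SVP in the gas phase that comes to 21.5 kcal/mol. The blind forecast of 23.0 kcal/mol for the barrier in free energy (harmonic, 1 atm) above the minimum at the reactant end of the path at ωB97M-V/def2-TZVP//B3LYP-D3(BJ)/def2-SVP in the gas phase came out 1.5 kcal/mol too high, which counts as a hit.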